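Bonds to settle in `CC(=O)N[C@@H]1C[C@H:1]2[CH:3]=[CH:9][C@@H:5]1[C:4](=O)[O:8]2>>O=[C:4]=[O:8].CC(=O)N[C@@H]1C[CH:1]=[CH:3][CH:9]=[CH:5]1`: C5-C4 and C1-O8 are the two that break. As drawn, from left to right, this step is a retro-Diels-Alder loss of carbon dioxide from the bicyclic adduct of a 2-pyrone and an alkene.

The reactant `CC(=O)N[C@@H]1C[C@H:1]2[CH:3]=[CH:9][C@@H:5]1[C:4](=O)[O:8]2` is a bicycle with bridgeheads C1 and C5, joined by three two-atom bridges. One bridge is the alkene of C3 and C9. The second is a lactone unit: its carbonyl carbon C4 is bonded to C5, and its ring oxygen O8 is bonded to C1. The third runs from a methylene on C1 to a ring carbon on C5 that bears an acetamido group.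

The product side holds carbon dioxide, made of C4, O8 and the carbonyl oxygen, and `CC(=O)N[C@H]1[CH:5]=[CH:9][CH:3]=[CH:1]C1`, a six-membered carbon ring. Its diene runs through C1, C3, C9 and C5, and its other two ring atoms are the methylene and the acetamido-bearing carbon.

No pair of atoms that stood apart in the reactant is bonded in the products. The new double bonds lie between atoms already joined: C3-C1 rises to a double bond, C5-C9 rises to a double bond and O8-C4 rises to a double bond, while C9-C3 drops to a single bond. As drawn, C1 and C5 are stereocentres in the reactant, each with one hydrogen, and alkene carbons in the diene.

All energies are electronic energies in the gas phase; each reaction energy is taken between the separate, relaxed molecules of the two sides; the geometries come from B3LYP-D3(BJ)/def2-SVP and stay the same at both levels. From B3LYP-D3(BJ)/def2-SVP to B3LYP-D3(BJ)/def2-TZVP this step's reaction energy goes from -3.4 kcal/mol to -9.5 kcal/mol; that is a shift of -6.1 kcal/mol. Among the 384 steps counted for this class, the median shift is -6.7 kcal/mol and eight of ten fall between -7.5 kcal/mol and -6.2 kcal/mol; this step is among those counted and lies over that span. For a further step in this class, the estimate of the reaction energy at B3LYP-D3(BJ)/def2-TZVP is the value at B3LYP-D3(BJ)/def2-SVP less 6.7 kcal/mol, usually to within 0.8 kcal/mol, that span's farthest reach from its median; the margin tells how well the one level can stand in for the other in this class, not how accurate either is. Applied to this step, the rule turns -3.4 kcal/mol into -10.1 kcal/mol (less 6.7 kcal/mol); the value computed at B3LYP-D3(BJ)/def2-TZVP is -9.5 kcal/mol, a gap of 0.6 kcal/mol, inside the margin; a step beyond the span's end nearer the median can still lie inside the margin, which is the span's longer side.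

How often such an estimate holds was counted on some computed cases of the class; for further cases it may hold less often.

On the same geometries the more reliable ωB97M-V/def2-TZVP gives this step a reaction energy of -1.3 kcal/mol.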